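In `C[C:4]#[N+:9][O-:8]` the carbon C4 bears a methyl group and is joined through N9 to the terminal oxygen O8. In `COC(=O)[C:7]1=[CH:2]CCC1=O` the alkene carbon C7 carries a methyl ester group and sits next to the ring ketone, while C2 carries one hydrogen and a ring methylene group. The product `COC(=O)[C@@:7]12C(=O)CC[C@@H:2]1[O:8][N:9]=[C:4]2C` shows what must happen: C4-C7 forms and O8-C2 forms, so that a new ring is fused onto the cyclopentanone. At the transition state the reacting atoms form a ring of five atoms.

From the structures the forecaster reasoned that both new bonds would close in one act. It reasoned that the ester and the ketone would pull electron density out of the alkene, and, mistakenly, that this should ease the attack of the dipole carbon on the ester-bearing carbon; in fact these groups make the far carbon, C2, the electrophilic one. The forecaster thought that building a quaternary centre at C7 would cost something at the saddle point. The climb was therefore expected to lie somewhat above that of a simple monosubstituted alkene. For the reaction energy the forecaster argued that trading multiple bonds for two single bonds should release much energy. It thought that the fused product with its quaternary carbon would take back some of that gain.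

A convention comes before any energy: unless something else is named, an energy here is an electronic energy at ωB97M-V/def2-TZVP on geometries from B3LYP-D3(BJ)/def2-SVP in the gas phase, and a barrier is counted from the separated molecules. For this saddle point the calculation finds a barrier of 6.4 kcal/mol in electronic energy above the separated molecules at ωB97M-V/def2-TZVP//B3LYP-D3(BJ)/def2-SVP in the gas phase. The blind forecast of 14.0 kcal/mol for the barrier in electronic energy above the separated molecules at ωB97M-V/def2-TZVP//B3LYP-D3(BJ)/def2-SVP in the gas phase was 7.6 kcal/mol too high. Across the whole step the computed result is a reaction energy of -46.5 kcal/mol in electronic energy between the separate, relaxed molecules of the two sides at ωB97M-V/def2-TZVP//B3LYP-D3(BJ)/def2-SVP in the gas phase. On the energy of reaction, the blind forecast of -41.0 kcal/mol for the reaction energy in electronic energy between the separate, relaxed molecules of the two sides at ωB97M-V/def2-TZVP//B3LYP-D3(BJ)/def2-SVP in the gas phase was 5.5 kcal/mol too high.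

From where is the barrier counted? With the other starting point the same saddle point has a barrier of 16.0 kcal/mol in electronic energy above the complex of the two partners at ωB97M-V/def2-TZVP//B3LYP-D3(BJ)/def2-SVP in the gas phase. At the level of the geometries, counted from the complex of the two partners the barrier in electronic energy at B3LYP-D3(BJ)/def2-SVP in the gas phase is 12.1 kcal/mol higher than counted from the separated molecules. One caution: in a basis of this size each partner borrows the other's basis functions once the two are close, which lowers the complex and the transition state by a few kcal/mol against the separated molecules (basis-set superposition).

Next comes the level of theory: keeping the structures of the saddle point and of the minima on both sides as B3LYP-D3(BJ)/def2-SVP gave them, the barrier in electronic energy above the separated molecules in the gas phase is 2.4 kcal/mol at B3LYP-D3(BJ)/def2-SVP, 5.2 kcal/mol at M06-2X/6-31G(d), 8.1 kcal/mol at ωB97X-D/6-311+G(d,p), 10.4 kcal/mol at ωB97X-D/def2-TZVP and 6.4 kcal/mol at ωB97M-V/def2-TZVP. The medium is the remaining variable. For acetonitrile, going from the gas phase to the SMD (solvation model based on density) continuum model of acetonitrile at B3LYP-D3(BJ)/def2-SVP, in electronic energy, raises the barrier, counted from the separated molecules, by 4.2 kcal/mol. For toluene, going from the gas phase to the SMD (solvation model based on density) continuum model of toluene at B3LYP-D3(BJ)/def2-SVP, in electronic energy, raises the barrier, counted from the separated molecules, by 3.4 kcal/mol.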